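`C=C/[CH:4]=[N+:1](/C)[O-:7].C[C:3]#[C:2]Br`

Two bonds have to be made in this reaction: C4-C2 forms and O7-C3 forms. No bond of the drawn structures is lost outright. The partners are `C=C/[CH:4]=[N+:1](/C)[O-:7]` and `C[C:3]#[C:2]Br`, and the product is `C=C[C@H:4]1[N:1](C)[O:7][C:3](C)=[C:2]1Br`. In the charged partner, C4 is doubly bonded to N1, which carries a formal positive charge and a methyl group, and N1 is singly bonded to O7, which carries the formal negative charge. C4 also bears a vinyl group, which keeps its own double bond as drawn on both sides of the equation. In the alkyne, C2 carries the bromine atom and C3 carries a methyl group. Joining C4 to C2 and O7 to C3 closes a ring made of C4, N1, O7, C3 and C2, so the product holds a ring of five atoms. Within that ring C4-N1 drops to a single bond, and the triple bond C2-C3 is drawn as a double bond in the product. At the transition state the reacting atoms likewise form a ring of five atoms.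

Several questions are open. How does the energy run as the two ends of the charged partner meet the two alkyne carbons? Where on the path does the transition state lie? Which of the two new bonds has come further there? Does the path pass through an intermediate?

Two conventions are needed for what comes next. For the bonds, bond orders are Wiberg bond orders in the IAO basis. For the energies, barriers are counted from the complex of the two partners; unless something else is named they are given in electronic energy, in the gas phase, at B3LYP-D3(BJ)/def2-SVP.

The place to begin is the reactant end of the path, where the two distances of interest are those between C4 and C2 and between O7 and C3. In the calculation, at 2% of the stretch of the path in which the bonds change the electronic energy at B3LYP-D3(BJ)/def2-SVP in the gas phase is 9.2 kcal/mol above the complex of the two partners, with C4-C2 at 2.72 Å (bond order 0.05), O7-C3 at 2.46 Å (0.07).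

The next thing to look at is the same pair of contacts near the middle of the stretch, with their lengths and bond orders read side by side. There, at 49% of that stretch the energy is 16.7 kcal/mol, with C4-C2 at 2.12 Å (bond order 0.42), O7-C3 at 2.00 Å (0.42).

Where does the saddle point stand relative to these two points? According to the computed path, the transition state comes at 40% of the stretch of the path in which the bonds change. As a measure of its character, judged by how far the bond changes have come, the transition state is early.

The question of the two new bonds is put at the saddle point itself: at the transition state, C4-C2 and O7-C3 are about equally far along. Along the path as a whole, C4-C2 is half changed at 54% of the stretch of the path in which the bonds change, and O7-C3 is half changed at 58% of that stretch.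

As to an intermediate, the path runs in one stage.

What remains is the height of the climb. The saddle point of the optimised path corresponds to a barrier of 18.0 kcal/mol in electronic energy above the complex of the two partners at B3LYP-D3(BJ)/def2-SVP in the gas phase. A single-point energy on the same geometries yields a barrier of 19.6 kcal/mol in electronic energy above the complex of the two partners at ωB97M-V/def2-TZVP//B3LYP-D3(BJ)/def2-SVP in the gas phase.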